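The bonds to be made and broken can be read from the reaction as drawn for the bromo member, `Br/[CH:6]=[CH:3]/[CH:5]=[CH2:4].Brc1ccc(C[CH:8]=[O:2])cc1>>Brc1ccc(C[C@H:8]2[CH2:4][CH:5]=[CH:3][C@@H:6](Br)[O:2]2)cc1`. C4-C8 and C6-O2 form. C8-O2 drops to a single bond, C4-C5 and C3-C6 each drop to a single bond, and C5-C3 rises to a double bond. No connection between atoms is lost in the drawing: the change lies in the multiple bonds of the two reactants. At the transition state the reacting atoms form a ring of six atoms. In the product, O2 is the ring oxygen between C6 and C8, C4 is the ring methylene carbon, and C3 and C5 are the two alkene carbons.

The same bond changes are drawn for all four members. The aldehyde `[O:2]=[CH:8]Cc1ccc(Br)cc1` is the same molecule throughout, and its carbon C8 and oxygen O2 are the atoms that take up the new bonds. The bromine on its benzene ring belongs to no changing bond. C4 is an unsubstituted methylene end of the diene in every member.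

What varies is the group on C6, the diene carbon that receives O2. That group is bound directly to a reacting atom, at the opposite end of the diene from C4. In the product it stands on the ring carbon next to O2. The bromo member has one bromine atom there. The trifluoromethyl member, `[CH2:4]=[CH:5]/[CH:3]=[CH:6]/C(F)(F)F`, has a carbon bearing three fluorine atoms. The nitro member, `[CH2:4]=[CH:5]/[CH:3]=[CH:6]/[N+](=O)[O-]`, has a nitrogen bearing two oxygen atoms, drawn with a formal positive charge on nitrogen and a formal negative charge on one oxygen. The hydrogen member, `[CH2:4]=[CH:5][CH:3]=[CH2:6]`, has no group beyond hydrogen, and its two diene ends are alike as drawn. The members thus fall into groups by the atom attached to C6: a lone halogen atom in one, a centre carrying other atoms in two, and hydrogen in one.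

How high is the barrier for each group on C6? What follows is electronic energy at ωB97M-V/def2-TZVP on geometries from B3LYP-D3(BJ)/def2-SVP in the gas phase, with each barrier counted from the separated molecules, wherever nothing else is named. For one pair of members, the barrier in electronic energy above the separated molecules at ωB97M-V/def2-TZVP//B3LYP-D3(BJ)/def2-SVP in the gas phase for the trifluoromethyl member, 24.6 kcal/mol, is higher than that for the bromo member, 22.2 kcal/mol. For the other pair, the barrier in electronic energy above the separated molecules at ωB97M-V/def2-TZVP//B3LYP-D3(BJ)/def2-SVP in the gas phase for the hydrogen member, 23.8 kcal/mol, is lower than that for the nitro member, 25.1 kcal/mol. The four members cover a range of 2.9 kcal/mol between the lowest and the highest value of the barrier in electronic energy above the separated molecules at ωB97M-V/def2-TZVP//B3LYP-D3(BJ)/def2-SVP in the gas phase in the series.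

Which other quantity changes from member to member? The energy of the whole step is the plainest one to ask about. In rising order of the reaction energy in electronic energy between the separate, relaxed molecules of the two sides at ωB97M-V/def2-TZVP//B3LYP-D3(BJ)/def2-SVP in the gas phase: the bromo member, -32.3 kcal/mol; the nitro member, -30.3 kcal/mol; the hydrogen member, -28.8 kcal/mol; the trifluoromethyl member, -27.0 kcal/mol.

The next questions concern the transition state itself. By bond order is meant the Wiberg bond order in the IAO basis, by charge the IAO charge, at B3LYP-D3(BJ)/def2-SVP. How long is the forming bond to oxygen in each member? In rising order of the length of C6-O2 at the transition state: the nitro member, 2.04 Å, and the trifluoromethyl member, 2.05 Å, and the hydrogen member, 2.07 Å, about the same; the bromo member, 2.16 Å. And the forming bond between the carbons? The optimised structure of the bromo member has a C4-C8 distance of 1.92 Å at the transition state of the bromo member, and at the transition state of the bromo member, C4-C8 is further along than C6-O2. As for its place on the path, the transition state of the bromo member is early. The nitro member has a C4-C8 distance of 1.97 Å at the transition state of the nitro member, and at the transition state of the nitro member, C6-O2 is less advanced than C4-C8. For this member too the path position can be stated: the transition state of the nitro member is central. The hydrogen member has a C4-C8 distance of 2.02 Å at the transition state of the hydrogen member, and the transition state of the hydrogen member is central. The trifluoromethyl member has a C4-C8 distance of 2.00 Å at the transition state of the trifluoromethyl member, and the transition state of the trifluoromethyl member is central.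

The atom that bears the varied group remains to be examined, and its charge differs from member to member. In rising order of the charge on C6 at the transition state: the hydrogen member, -0.13 e; the bromo member, -0.08 e; the trifluoromethyl member, -0.05 e; the nitro member, 0.03 e. Does the charge on C6 at the transition state go along with the barrier?

Among the four members, in three of the four pairs that differ in both, the lower barrier in electronic energy above the separated molecules at ωB97M-V/def2-TZVP//B3LYP-D3(BJ)/def2-SVP in the gas phase goes with the more negative charge on C6 at the transition state, in the other one with the more positive.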